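The reacting atoms and the groups on them can be read from the drawing: `C#[CH:1].C[C:8](=O)[C:7](N)=O>>C#[C:1][C:8](C)=O.N[CH:7]=O`. A carbon-carbon bond forms, a carbon-hydrogen bond forms, a carbon-carbon bond breaks and a carbon-hydrogen bond breaks: this pattern the step shares with the other members of its class, steps that start from two molecules, all from a public data set, all recomputed at one level. Of a structure only the changing bonds, and which of them have an atom in common, decide on membership; 10 non-hydrogen atoms is the largest member's size.

One partner is ethyne, `C#[CH:1]`. C1 is one of its two carbons and bears the hydrogen H1; the other carbon, joined to C1 by the triple bond, bears a hydrogen of its own. The other partner, `C[C:8](=O)[C:7](N)=O`, is a chain with two neighbouring carbonyl groups. C8 is a ketone carbon, bearing a methyl group and a doubly bonded oxygen. C7 is an amide carbon, bearing an unsubstituted amino group and a doubly bonded oxygen. C7-C8 is the single bond between these two carbonyl carbons, and it is the one link between the ketone part and the amide part. On the ethyne side, C1-H1 breaks, and C7-H1 forms with the amide carbon. On the other side, C7-C8 breaks, and C8-C1 forms with the ethyne carbon. At the saddle point the reacting atoms C1, H1, C7 and C8 form a ring of four atoms. The new C8-C1 bond belongs to the ynone `C#[C:1][C:8](C)=O`, where C1 now bears C8 in the place of H1. The new C7-H1 bond belongs to formamide, `N[CH:7]=O`, where C7 now bears the former H1 in the place of C8.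

The two barriers told here count from the separated molecules; in this class two molecules meet at the saddle point; all at B3LYP-D3(BJ)/def2-SVP, geometries and harmonic frequencies too, as ideal gases at 298.15 K and 1 atm each. To reach a free energy of activation the electronic barrier is corrected for zero-point energy, for thermal enthalpy and, through minus the temperature times its change, for entropy. This step's barrier goes from 77.7 kcal/mol in electronic energy to 84.9 kcal/mol in free energy: by +7.2 kcal/mol. Two molecules become one unit at the saddle point, so free motion turns into vibration: the entropy term alone comes to +9.9 kcal/mol. Among 85 steps of this class the correction runs from +8.4 kcal/mol to +11.1 kcal/mol in four cases of five, with +9.8 kcal/mol as its median; the step told here lies under that range. A margin of 1.4 kcal/mol around the electronic barrier plus 9.8 kcal/mol took in at least four in five of these steps: keep it for a further step. Applied here the rule yields 87.5 kcal/mol, the calculation 84.9 kcal/mol; that leaves 2.6 kcal/mol, which is outside the margin.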